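The forecaster reasoned that `C/[CH:5]=[C:4](/C)N.[H]/[N:2]=[C:3](/C)N>>C[C@@:3]1(N)[NH:2][C@:4](C)(N)[C@@H:5]1C` would close a four-membered ring from two double bonds. Partner A is `C/[CH:5]=[C:4](/C)N`, which bears C4 and C5, and partner B is `[H]/[N:2]=[C:3](/C)N`, which bears N2 and C3. The new bonds are C3-C5 and N2-C4, while C4-C5 and C3-N2 each drop to a single bond. In the drawn product, C3, N2, C4 and C5 make up the ring. C3 and C4 each carry a methyl group and an amino group, C5 carries a methyl group and a hydrogen, and N2 carries a hydrogen.

The forecaster argued that thermal closure of two double bonds into a four-membered ring should be intrinsically disfavoured. It reasoned that the polarisation of both partners would soften that penalty. The forecaster pictured C5 as the nucleophilic end under the push of the nitrogen lone pair on C4. It reasoned that C3 would be electrophilic under the pull of N2. The amino group on C3 was thought to give only part of that density back. The forecaster pictured positive character building at C4 and negative charge gathering on N2 as C3-C5 formed. It expected a tight C3-C5 contact at the saddle point and a clearly longer N2-C4 contact. It reasoned that N2 should stay back because its lone pair would become a good nucleophile toward C4 only once C4 had acquired positive character. The forecaster concluded that the disfavoured closure and the polar assistance would between them fix the barrier above the complex of the two partners. It judged that one bond largely formed and the other still long would make the transition state central.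

The calculation can now speak to each of these points, beginning with the energy. What follows is electronic energy at ωB97M-V/def2-TZVP on geometries from B3LYP-D3(BJ)/def2-SVP in the gas phase wherever nothing else is named, with each barrier counted from the complex of the two partners. How high is the climb? With the saddle point and the minima on both sides kept as optimised at B3LYP-D3(BJ)/def2-SVP, the barrier in electronic energy above the complex of the two partners in the gas phase comes to 58.3 kcal/mol at B3LYP-D3(BJ)/def2-SVP, 61.0 kcal/mol at M06-2X/def2-TZVP and 59.9 kcal/mol at ωB97M-V/def2-TZVP. The blind forecast of 35.0 kcal/mol for the barrier in electronic energy above the complex of the two partners at ωB97M-V/def2-TZVP//B3LYP-D3(BJ)/def2-SVP in the gas phase came out 24.9 kcal/mol too low. Deforming the two partners has its price, and the electronic distortion energy of partner A at B3LYP-D3(BJ)/def2-SVP in the gas phase, 17.4 kcal/mol, and that of partner B, 18.4 kcal/mol, are about the same. Next comes an electronic interaction energy of 13.2 kcal/mol between the two distorted partners at the transition state at B3LYP-D3(BJ)/def2-SVP in the gas phase. On the frontier orbitals, the gap from the HOMO of partner B to the LUMO of partner A at B3LYP-D3(BJ)/def2-SVP, 7.6 eV, is larger than the gap from the HOMO of partner A to the LUMO of partner B at B3LYP-D3(BJ)/def2-SVP, 6.2 eV. Between the two ends of the path lies a reaction energy in electronic energy between the minima at the two ends of the path at ωB97M-V/def2-TZVP//B3LYP-D3(BJ)/def2-SVP in the gas phase that comes to 1.5 kcal/mol. As for the course of the path, along the path the bonds change in one stage.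

The geometry of the saddle point comes next. The optimised structure has a C3-C5 distance of 2.08 Å at the transition state. The forecast of 2.00 Å for C3-C5 came out 0.08 Å too short, which counts as a hit. The other new bond stands at an N2-C4 distance of 2.12 Å. The forecast of 2.45 Å for N2-C4 came out 0.33 Å too long. The finished ring has a C3-C5 distance of 1.57 Å at the product end of the path and an N2-C4 distance of 1.49 Å.

How far have the bonds come at the saddle point? By bond order is meant the Wiberg bond order in the IAO basis, by charge the IAO charge, at B3LYP-D3(BJ)/def2-SVP. The new bonds appear there as C3-C5 with a bond order of 0.41 at the transition state and N2-C4 with a bond order of 0.31. The two bonds drawn double in the partners stand at C4-C5 with a bond order of 1.12 and C3-N2 with a bond order of 1.22. C3-C5 has covered 44% of the way to its product bond order, and N2-C4 has covered 32% of the way to its product bond order. On average the two forming bonds stand at 38% of their change in bond order. The pair of new bonds shows a synchronicity of 0.84 at the transition state. As to the look of the saddle point, the blind forecast that the transition state would be central does not hold: this is an early transition state.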